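`CN(C)C(=O)[C@H:2]1[CH2:5][N:1](C)[C:3]1=O>>CN(C)C(=O)[CH:2]=[CH2:5].C[N:1]=[C:3]=O`

`C[N:1]1[CH2:5][C@@H:2](C(F)(F)F)[C:3]1=O>>C[N:1]=[C:3]=O.FC(F)(F)[CH:2]=[CH2:5]`

Each of the two reactions drawn here, read from left to right, is a [2+2] cycloreversion of a beta-lactam to an alkene and an isocyanate.

The dimethylcarbamoyl member and the trifluoromethyl member share one skeleton: a four-membered beta-lactam ring of N1, C3, C2 and C5. N1 carries a methyl group, C3 is the ring's carbonyl carbon, and C5 is a methylene carbon. In each reaction, two opposite sides of the ring break, C2-C3 and C5-N1. C2-C5 rises to a double bond, and N1-C3 rises to a double bond. The one group that is changed is the substituent on C2. In the dimethylcarbamoyl member it is a carbonyl carbon bonded to C2 and bearing a nitrogen with two methyl groups; in the trifluoromethyl member it is a carbon bonded to C2 and bearing three fluorine atoms. The group therefore stands directly on an atom that loses a bond, and none of its own bonds is among those that break. Each reaction gives methyl isocyanate, made up of N1 with its methyl group and C3 with its oxygen. The other product is an alkene with a methylene end at C5 and the varied group on C2.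

The numbers compared are electronic energies in the gas phase; a barrier means, for both members, the height above the reactant at its lowest located minimum; two barriers that lie 1.0 kcal/mol or less apart count as too close to call; both levels use one set of geometries, optimised at B3LYP-D3(BJ)/def2-SVP.

At M06-2X/def2-TZVP one finds a barrier of 58.7 kcal/mol for the dimethylcarbamoyl member and of 60.8 kcal/mol for the trifluoromethyl member, a gap of 2.1 kcal/mol with the dimethylcarbamoyl member as the lower.

The dimethylcarbamoyl member's barrier stands at 58.6 kcal/mol and the trifluoromethyl member's at 60.6 kcal/mol at ωB97M-V/def2-TZVP: the dimethylcarbamoyl member has the lower barrier, by 2.0 kcal/mol.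

The dimethylcarbamoyl member's barrier moves by -0.1 kcal/mol from M06-2X/def2-TZVP to ωB97M-V/def2-TZVP, the trifluoromethyl member's by -0.2 kcal/mol; the trifluoromethyl member's barrier less the dimethylcarbamoyl member's makes a gap of +2.1 kcal/mol before the change and of +2.0 kcal/mol after, a move of 0.1 kcal/mol.

Across 41 counted pairs of 32 reactions in this class, the sizes of the moves have these medians: 0.2 kcal/mol for a barrier, 0.1 kcal/mol for a gap; for eight of ten gaps the move is 0.3 kcal/mol or less; where the gap is called at M06-2X/def2-TZVP, in 11 pairs, the order holds at ωB97M-V/def2-TZVP in 8, turns in none and is too close to call in 3; this pair is one of those counted.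

If a further pair of this class is in question, carry the gap over from M06-2X/def2-TZVP to ωB97M-V/def2-TZVP unchanged and allow 0.3 kcal/mol, which covers eight cases of ten; against a gap's 0.1 kcal/mol, a barrier's own median move is 0.2 kcal/mol: twice as much or more; how true either level is lies outside these numbers.

Here the gap moves by 0.1 kcal/mol, which is within the allowance of 0.3 kcal/mol; the dimethylcarbamoyl member has the lower barrier at M06-2X/def2-TZVP and at ωB97M-V/def2-TZVP alike: the order holds.

How often such an estimate holds was counted on some computed cases of the class; for further cases it may hold less often.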